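The forecaster saw the structures and the bonds that change, and it saw no number of the calculation. The step as drawn is `C(c1cn(c2c1[c:5](ncn2)[O-:2])COCC)#N.[CH2:7]([Br:6])C=C>>[c:5]1(ncnc2n(COCC)cc(c12)C#N)[O:2][CH2:7]C=C.[Br-:6]`. In kind, the step is an SN2 attack on an alkyl halide by an aryloxide. The substrate consists of a six-membered ring with two nitrogen atoms that shares a bond with a five-membered ring bearing the cyano group. O2 carries the formal negative charge and is bonded to C5, a carbon of the ring with two nitrogen atoms. In the allyl bromide, C7 bears Br6 and is joined to the vinyl group. Between the two sides of the equation the bond O2-C7 forms and C7-Br6 breaks.

The forecaster reasoned that overlap with the vinyl group should lower the barrier somewhat against a simple alkyl bromide. The forecaster judged O2 to be a weak and stabilised donor, since its charge should spread into the ring nitrogens and the cyano group should withdraw further density. A stabilised anion was expected to give less driving force than a localised one. The attraction between the bound partners would also have to be partly given up at the saddle point. The forecaster concluded from these two factors that a barrier should stand above the bound partners. The forecaster inferred that a weak nucleophile should leave C7-Br6 stretched at the saddle point and O2-C7 long against its final length.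

How high is the step? The origin of both geometries and energies is OrbMol v2, a neural network potential. The zero is the two partners' complex, with gas-phase electronic energy, except where stated. For this displacement the calculation yields a barrier that comes to 15.9 kcal/mol. The blind guess of 15.0 kcal/mol for the barrier lies 0.9 kcal/mol under the calculated value. One initial conformer stands behind the barrier.

The next question concerns the bond that is lost. The reactant has a C7-Br6 length of 1.98 Å at the path's reactant end, and the saddle point shows C7-Br6 measuring 2.48 Å in the transition state. The guess of 2.38 Å for C7-Br6 is 0.10 Å shorter than the calculated value.

How far have the bonds changed at this saddle point? Wiberg bond orders and charges come from GFN2-xTB. The computed structure shows C7-Br6 with a bond order of 0.48 in the transition structure, O2-C7 with a bond order of 0.28 and C5-O2 with a bond order of 1.45. The three atoms of the displacement stand with O2-C7-Br6 at 167° at the saddle point. For the two partners, the substrate has given up charge at the transition state, and the allyl bromide has taken up charge at the saddle point.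

Now the new bond to the allyl carbon. The product carries an O2-C7 separation of 1.46 Å in the path's last minimum, and the saddle point has O2-C7 at 2.05 Å at the saddle. The guess of 2.02 Å for O2-C7 is 0.03 Å shorter than the calculated value. The potential was built to copy ωB97M-V with def2-TZVPD.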